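`C/[N:9]=[CH:3]/[CH:5]=[CH:8]\[CH3:2]>>C[NH:9]/[CH:3]=[CH:5]\[CH:8]=[CH2:2]`

`Cc1ccc(/[N:9]=[CH:3]/[CH:5]=[CH:8]\[CH3:2])cc1>>Cc1ccc([NH:9]/[CH:3]=[CH:5]\[CH:8]=[CH2:2])cc1`

Taken from left to right as drawn, each of the two reactions is a [1,5] sigmatropic shift of hydrogen from a methyl group, cis to the imine carbon and facing the lone pair of nitrogen, to the nitrogen of a 1-azadiene, giving a dienamine.

One group on one atom separates the two reactions: N9 bears a methyl group in the methyl member and a 4-methylphenyl group in the 4-methylphenyl member. The left-hand side of each reaction is an open chain running N9, C3, C5, C8, C2, with double bonds at C3-N9 and C8-C5 and with H2 on the chain-end carbon C2. The right-hand side of each is a dienamine: the former H2 stands on N9, and C2 is a methylene end. In both members the new bond is H2-N9, and H2-C2 is gone. C2-C8 and C5-C3 each rise to a double bond. C3-N9 and C8-C5 each drop to a single bond. The changed group is bonded directly to N9 on the left-hand side and on the right-hand side, which puts it on an atom whose bonds change. In the 4-methylphenyl member a ring carbon is the atom attached to N9, and the methyl group of the ring stands across the ring from that carbon, further off from N9.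

Reaction energies are ranked with their signs, the more negative being the lower, and not ranked at 1.0 kcal/mol or less apart; for both members the reaction energy is taken between the reactant and the product, each at its lowest located minimum, right-hand side less left-hand side; the reaction energies compared are electronic ones, for the gas phase; reactants and products keep the structures optimised at B3LYP-D3(BJ)/def2-SVP, at whichever level their energy is computed.

The reaction energies at M06-2X/def2-TZVP are 0.9 kcal/mol (the methyl member) and -1.1 kcal/mol (the 4-methylphenyl member); the 4-methylphenyl member's reaction energy is the lower of the two, by 2.0 kcal/mol.

The methyl member's reaction energy at ωB97M-V/def2-TZVP amounts to 2.4 kcal/mol, the 4-methylphenyl member's to 0.6 kcal/mol: a difference of 1.8 kcal/mol, and the 4-methylphenyl member lies lower.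

The difference, the 4-methylphenyl member's reaction energy less the methyl member's, is itself a reaction energy: that of a formal exchange, the 4-methylphenyl member's reaction run forwards and the methyl member's run backwards.

The step from M06-2X/def2-TZVP to ωB97M-V/def2-TZVP changes the reaction energy of the methyl member by +1.5 kcal/mol and that of the 4-methylphenyl member by +1.7 kcal/mol; with its sign, the difference is -2.0 kcal/mol before and -1.8 kcal/mol after the change, 0.2 kcal/mol apart.

From 135 reactions of this class 163 pairs were formed and counted: the median sizes are 1.0 kcal/mol for the shift of a reaction energy and 0.3 kcal/mol for the change of a difference; in eight pairs out of ten the change stays at 0.6 kcal/mol or less; ranking is possible at M06-2X/def2-TZVP for 125 pairs: at ωB97M-V/def2-TZVP the ranking comes out the same in 117, opposite in none, too close to call in 8; this pair is one of the pairs counted for the class.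

Given a further pair from this class, the difference at ωB97M-V/def2-TZVP can be put equal to the one at M06-2X/def2-TZVP, a rule that is off by 0.6 kcal/mol or less eight times out of ten; of the 125 ranked pairs the ranking survives in 117; single reaction energies are shifted at least twice as much, 1.0 kcal/mol against 0.3 kcal/mol in the median; whether either level is right in itself, these counts do not say.

The rule, applied to this pair, misses by 0.2 kcal/mol, within the 0.6 kcal/mol allowed; at M06-2X/def2-TZVP as at ωB97M-V/def2-TZVP, the lower reaction energy belongs to the 4-methylphenyl member.

How often such an estimate holds was counted on some computed cases of the class; for further cases it may hold less often.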